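`C1CC1NC(=O)c1cc(-c2[c:7]c3N(C[CH:9]=[CH2:1])C(=O)C4(c3cc2)CCCC4)ccc1`

How high is the barrier when the radical carbon C7 bonds to C1, the terminal carbon of the allyl group on the ring nitrogen? The step as drawn: `C1CC1NC(=O)c1cc(-c2[c:7]c3N(C[CH:9]=[CH2:1])C(=O)C4(c3cc2)CCCC4)ccc1>>C1(CC1)NC(c1cc(ccc1)-c1ccc2c3[c:7]1[CH2:1][CH:9]CN3C(=O)C21CCCC1)=O`. The drawing shows a closure of a six-membered ring by an aryl radical at an allyl group.

Reading the left side, for later me: C7 is the radical carbon of the aryl ring. Its two ring neighbours are the carbon bearing the ring nitrogen and the carbon bearing the second aryl ring, the one with the cyclopropyl amide. That nitrogen belongs to a five-membered lactam ring, which also holds a carbonyl group and a spiro carbon shared with a cyclopentane. The allyl group hangs on the nitrogen through one methylene carbon, and C1-C9 is its double bond. On the right, C1 is a methylene carbon between C7 and C9, and C9 carries the radical. One bond forms, C1-C7, and C1-C9 becomes single. The ring that closes has six members, and the nitrogen is one of them.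

What do I want to know? How close are C1 and C7 in the transition structure? How much has C1-C9 stretched there? And where does the step land in energy?

Put the pictures side by side. The reactant has C1-C9 at 1.32 Å at the path's reactant end. The transition state has C1-C7 measuring 2.34 Å at the saddle alongside a C1-C9 distance of 1.35 Å at the saddle. The product has C1-C7 measuring 1.51 Å at the end of the path alongside a C1-C9 distance of 1.49 Å at the end of the path.

Now the energy: the scale is gas-phase electronic energy, from the reactant-side minimum. The source of energies and geometries is the neural network potential OrbMol v2. The closure of C1-C7 faces a barrier that comes to 4.6 kcal/mol. The energy balance of the step shows a reaction energy that comes to -37.5 kcal/mol between the minima at either end. The path began from a single starting conformer. The potential mimics ωB97M-V with def2-TZVPD.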